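The bonds to be made in `[CH2:1]=[O+:2][O-:8].CC(=O)OC[CH:3]=[C:6](C)C>>CC(=O)OC[C@@H:3]1[O:8][O:2][CH2:1][C:6]1(C)C` are C1-C6 and O8-C3, while C1-O2 drops to a single bond and C6-C3 drops to a single bond. As drawn, from left to right, this step is a 1,3-dipolar cycloaddition of a carbonyl oxide to an alkene. The left side holds two molecules. The first, `[CH2:1]=[O+:2][O-:8]`, is formaldehyde oxide, a chain of three heavy atoms: the methylene carbon C1 with its two hydrogens, the central oxygen O2 with a formal positive charge, and the terminal oxygen O8 with a formal negative charge. The second, `CC(=O)OC[CH:3]=[C:6](C)C`, is an acetate ester whose alkene carbons are C3 and C6. C3 carries one hydrogen and the acetoxymethyl group, and C6 carries two methyl groups and no hydrogen. The right side holds one molecule, `CC(=O)OC[C@@H:3]1[O:8][O:2][CH2:1][C:6]1(C)C`, a saturated five-membered ring with two adjacent oxygen atoms and no formal charges. The new bond C1-C6 joins the methylene end of the dipole to the carbon with the two methyl groups, and the new bond O8-C3 joins the terminal oxygen to the carbon with the acetoxymethyl group. In the product C3 is a stereocentre, drawn with one configuration. The energies are electronic, in the gas phase; a reaction energy is the difference between the separate, relaxed molecules of the two sides; one set of geometries, optimised at B3LYP-D3(BJ)/def2-SVP, serves both levels. For this step the calculation gives a reaction energy of -65.6 kcal/mol at B3LYP-D3(BJ)/def2-SVP and of -69.1 kcal/mol at ωB97M-V/def2-TZVP: a shift of -3.5 kcal/mol. Within the class, over 241 counted steps, the shift has a median of -4.2 kcal/mol, eight of ten from -5.1 kcal/mol to -3.0 kcal/mol; among those counted, this step lies inside that span. For a further step in this class, the reaction energy at ωB97M-V/def2-TZVP is estimated as the one at B3LYP-D3(BJ)/def2-SVP less 4.2 kcal/mol, with a margin of 1.2 kcal/mol, that span's farthest reach from its median; it is the shift's spread that the margin measures: how near either level comes to the true value is another matter. On this step: -65.6 kcal/mol less 4.2 kcal/mol gives -69.8 kcal/mol; at ωB97M-V/def2-TZVP the calculation gives -69.1 kcal/mol, 0.7 kcal/mol away, inside the margin.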